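The bonds to make and unmake in `C[C:9](/[N:2]=[CH:6]\O)=[CH2:4]>>C[C:9]1=[N:2][CH:6](O)[CH2:4]1` are C6-C4, C9-C4, C9-N2 and C6-N2. C6-C4 forms. It is the one new bond, and it joins the two ends of the chain C4, C9, N2, C6. C9-C4 drops to a single bond. C6-N2 drops to a single bond as well. C9-N2 rises to a double bond. C6 carries the hydroxyl group and C9 the methyl group on both sides of the arrow. The product is a four-membered ring made of C9, N2, C6 and C4.

At the saddle point the reacting atoms form a ring of four atoms. The structures of that saddle point and of the minima on both sides were optimised at B3LYP-D3(BJ)/def2-SVP in the gas phase, and every other level here is a single point on those structures.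

If I were planning this ring closure, I would ask three things. How high is the climb? What is the energy difference between the two ends? How much do those numbers depend on the level? Barriers are counted from the minimum at the reactant end of the path; unless something else is named they are given in electronic energy, in the gas phase, at B3LYP-D3(BJ)/def2-SVP. The climb to the saddle point comes out as a barrier of 49.7 kcal/mol in electronic energy above the minimum at the reactant end of the path at B3LYP-D3(BJ)/def2-SVP in the gas phase. The step from end to end carries a 9.7 kcal/mol reaction energy in electronic energy between the minima at the two ends of the path at B3LYP-D3(BJ)/def2-SVP in the gas phase.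

Now the single points, one level after another. First comes the level that keeps the basis set of the optimisation, and the calculation gives a barrier of 49.8 kcal/mol in electronic energy above the minimum at the reactant end of the path at B3LYP/def2-SVP//B3LYP-D3(BJ)/def2-SVP in the gas phase. Beside that barrier stands a 9.3 kcal/mol reaction energy in electronic energy between the minima at the two ends of the path at B3LYP/def2-SVP//B3LYP-D3(BJ)/def2-SVP in the gas phase. Going from B3LYP-D3(BJ)/def2-SVP to B3LYP/def2-SVP//B3LYP-D3(BJ)/def2-SVP, in electronic energy in the gas phase, moves the barrier, counted from the minimum at the reactant end of the path, by 0.0 kcal/mol, which counts as about the same.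

Then comes a level that changes both the functional and the basis set, and the climb there is a barrier of 51.0 kcal/mol in electronic energy above the minimum at the reactant end of the path at M06-2X/def2-TZVP//B3LYP-D3(BJ)/def2-SVP in the gas phase. For the two ends, the result is a 6.5 kcal/mol reaction energy in electronic energy between the minima at the two ends of the path at M06-2X/def2-TZVP//B3LYP-D3(BJ)/def2-SVP in the gas phase. Going from B3LYP-D3(BJ)/def2-SVP to M06-2X/def2-TZVP//B3LYP-D3(BJ)/def2-SVP, in electronic energy in the gas phase, raises the barrier, counted from the minimum at the reactant end of the path, by 1.2 kcal/mol.

The remaining level uses that same basis set with a third functional, and its single points yield a barrier of 49.1 kcal/mol in electronic energy above the minimum at the reactant end of the path at ωB97M-V/def2-TZVP//B3LYP-D3(BJ)/def2-SVP in the gas phase. The step from end to end now carries a 4.8 kcal/mol reaction energy in electronic energy between the minima at the two ends of the path at ωB97M-V/def2-TZVP//B3LYP-D3(BJ)/def2-SVP in the gas phase. Going from B3LYP-D3(BJ)/def2-SVP to ωB97M-V/def2-TZVP//B3LYP-D3(BJ)/def2-SVP, in electronic energy in the gas phase, moves the barrier, counted from the minimum at the reactant end of the path, by 0.6 kcal/mol, which counts as about the same.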